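`N#CC[N:9]=[N+:5]=[N-:1].C[C:8](CO)=[CH2:2]`

Five atoms carry every change in this step: N1, N5 and N9 of the azide `N#CC[N:9]=[N+:5]=[N-:1]`, and C2 and C8 of the alkene `C[C:8](CO)=[CH2:2]`. At the saddle point these reacting atoms form a ring of five.

What can be read off the drawn structures? N9 bears the cyanomethyl group, N5 is the central nitrogen with the formal positive charge, and N1 is the terminal nitrogen with the formal negative charge. C2 is the methylene end of the alkene; C8 bears a methyl group and a hydroxymethyl group.

Which bonds are made? N9-C2 forms and N1-C8 forms, two new bonds in the same step. C2-C8 drops to a single bond, and N9-N5 drops to a single bond. The result is `C[C@@:8]1(CO)[N:1]=[N:5][N:9](CC#N)[CH2:2]1`, in which C8 has become a stereocentre next to N1, and N9 keeps its cyanomethyl group.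

How are the energies counted? Throughout, energies are given in electronic energy at B3LYP-D3(BJ)/def2-SVP in the gas phase, unless something else is named, and a barrier is counted from the separated molecules. The saddle point and the minima on both sides were optimised there, and every other level is a single point on those structures.

How high is the climb at the geometry's own level, and where does the product lie? The optimised structures yield a 10.8 kcal/mol barrier in electronic energy above the separated molecules at B3LYP-D3(BJ)/def2-SVP in the gas phase. The ring closure comes with a -34.3 kcal/mol reaction energy in electronic energy between the separate, relaxed molecules of the two sides at B3LYP-D3(BJ)/def2-SVP in the gas phase.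

What does the level with the triple-zeta basis set say? It returns a 15.6 kcal/mol barrier in electronic energy above the separated molecules at B3LYP-D3(BJ)/def2-TZVP//B3LYP-D3(BJ)/def2-SVP in the gas phase, beside a -27.1 kcal/mol reaction energy in electronic energy between the separate, relaxed molecules of the two sides at B3LYP-D3(BJ)/def2-TZVP//B3LYP-D3(BJ)/def2-SVP in the gas phase. As for the shift, set against B3LYP-D3(BJ)/def2-SVP, B3LYP-D3(BJ)/def2-TZVP//B3LYP-D3(BJ)/def2-SVP raises the barrier, counted from the separated molecules, by 4.8 kcal/mol, both in electronic energy in the gas phase.

And the related level that carries no dispersion term in its name? Here the calculation finds a 17.1 kcal/mol barrier in electronic energy above the separated molecules at B3LYP/6-31G(d)//B3LYP-D3(BJ)/def2-SVP in the gas phase. In comparison, set against B3LYP-D3(BJ)/def2-SVP, B3LYP/6-31G(d)//B3LYP-D3(BJ)/def2-SVP raises the barrier, counted from the separated molecules, by 6.2 kcal/mol, both in electronic energy in the gas phase.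

What of the range-separated pair? With the split-valence basis set the result is a 15.4 kcal/mol barrier in electronic energy above the separated molecules at ωB97X-D/def2-SVP//B3LYP-D3(BJ)/def2-SVP in the gas phase, and set against B3LYP-D3(BJ)/def2-SVP, ωB97X-D/def2-SVP//B3LYP-D3(BJ)/def2-SVP raises the barrier, counted from the separated molecules, by 4.6 kcal/mol, both in electronic energy in the gas phase. With the other basis set the result is a 17.1 kcal/mol barrier in electronic energy above the separated molecules at ωB97X-D/6-311+G(d,p)//B3LYP-D3(BJ)/def2-SVP in the gas phase, and set against B3LYP-D3(BJ)/def2-SVP, ωB97X-D/6-311+G(d,p)//B3LYP-D3(BJ)/def2-SVP raises the barrier, counted from the separated molecules, by 6.3 kcal/mol, both in electronic energy in the gas phase.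

One level remains. Its single points put the saddle point at a 16.9 kcal/mol barrier in electronic energy above the separated molecules at M06-2X/6-311+G(d,p)//B3LYP-D3(BJ)/def2-SVP in the gas phase, and set against B3LYP-D3(BJ)/def2-SVP, M06-2X/6-311+G(d,p)//B3LYP-D3(BJ)/def2-SVP raises the barrier, counted from the separated molecules, by 6.1 kcal/mol, both in electronic energy in the gas phase.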